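Look at the molecule before anything else. The starting material is `c1ccc(C[C:5]([CH2:2][O:4][CH:3]=[CH2:7])=[CH2:1])cc1`, and it goes to `c1ccc(C[C:5](=[CH2:2])[CH2:1][CH2:7][CH:3]=[O:4])cc1`. You see an ether oxygen, O4, sitting between two carbon fragments. On one side it carries a vinyl group, C3 doubly bonded to the methylene end C7. On the other side it is bound to the methylene carbon C2, which is attached to C5. C5 bears a second methylene end, C1, through a double bond, and it also carries a benzyl group. The phenyl ring is joined to C5 through one methylene carbon and takes no part in the bond changes.

Which bonds must change? C7-C1 forms. O4-C2 breaks. C3-O4 rises to a double bond, and C2-C5 rises to a double bond as well. C7-C3 drops to a single bond, and C5-C1 drops to a single bond. Count the reacting atoms at the transition state and you get a ring of six atoms, here in the boat shape. The product is an aldehyde that keeps a methylene double bond at C5.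

What would somebody expect who has only these drawings? The forecaster reasoned that six atoms trading bonds around a ring should do it in a single pass through one transition state. It reasoned that the two fragments are polarized against each other, so the carbon-oxygen bond should be stretched while the new carbon-carbon bond would still be long. On the position, the forecaster judged that the transition state should be central. For the barrier, the forecaster reasoned that the boat shape should cost something over a chair, and that the benzyl group on C5 would trim the value a little.

Now walk the path with me. Two conventions come before the numbers. On energies, the level is B3LYP-D3(BJ)/def2-SVP in the gas phase and the energies are given in electronic energy, unless something else is named; a barrier is counted from the minimum at the reactant end of the path. On bonds, by bond order is meant the Wiberg bond order in the IAO basis.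

Where do the atoms stand at the reactant end of the stretch? Keep your eye on the two methylene ends and on the ether bond: at 3% of the stretch of the path in which the bonds change the electronic energy at B3LYP-D3(BJ)/def2-SVP in the gas phase is 17.3 kcal/mol above the minimum at the reactant end of the path, with C7-C1 at 2.71 Å (bond order 0.04), O4-C2 at 1.50 Å (0.86).

How high is the top? The calculation gives a barrier in electronic energy above the minimum at the reactant end of the path at B3LYP-D3(BJ)/def2-SVP in the gas phase that comes to 31.6 kcal/mol. A single-point treatment on the same geometry yields a barrier in electronic energy above the minimum at the reactant end of the path at ωB97M-V/def2-TZVP//B3LYP-D3(BJ)/def2-SVP in the gas phase that comes to 36.8 kcal/mol. On that height, the blind forecast of 32.0 kcal/mol for the barrier in electronic energy above the minimum at the reactant end of the path at B3LYP-D3(BJ)/def2-SVP in the gas phase lies 0.4 kcal/mol over the calculated value and counts as a hit.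

And where on the path is the top? The transition state lies at 40% of the stretch of the path in which the bonds change. The blind forecast that the transition state would be central holds: judged by how far the bond changes have come, the transition state is central.

Next, watch the two bonds separately. For the ether bond, O4-C2 is half changed at 36% of the stretch of the path in which the bonds change. For the carbon-carbon bond, C7-C1 is half changed at 55% of that stretch. The sequence: the blind forecast that O4-C2 would change before C7-C1 along the path holds: along the path C7-C1 lags behind O4-C2.

Is there any pause on the way across? As for the course of the path, the forecast that the path would run in one stage holds: along the path the bonds change in one stage.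

Finally, go to the product end and look at the same two distances again: at 96% of the stretch of the path in which the bonds change the electronic energy at B3LYP-D3(BJ)/def2-SVP in the gas phase is 1.9 kcal/mol above the minimum at the reactant end of the path, with C7-C1 at 1.67 Å (bond order 0.91), O4-C2 at 2.43 Å (0.04).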